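Let us start with what the forecaster could see, and what not. It had the two drawn structures, the list of bonds that change, the method and the question. It had no number from any calculation. On the board we draw the reactant `C=C/C=C\[C@@H](C)c1ccco1` and the product `C/C=C\C=C(/C)c1ccco1`, and with the labels on the reacting atoms the step looks like this: `C[C@@H:4](c1ccco1)/[CH:9]=[CH:2]\[CH:1]=[CH2:8]>>C/[C:4](c1ccco1)=[CH:9]\[CH:2]=[CH:1]/[CH3:8]`.

We read the drawing together. C4 is the carbon that carries a methyl group, a furyl group and the hydrogen H4. From C4 the chain runs through C9, C2 and C1 to the methylene end C8. The drawn double bonds lie between C9 and C2 and between C1 and C8. In the product the former H4 stands on C8, which has become a methyl carbon. The H4-C4 bond breaks and the H4-C8 bond forms. C4-C9 rises to a double bond, and so does C2-C1. C9-C2 drops to a single bond, and C1-C8 does likewise.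

Now the reasoning from the structures alone. The forecaster pictured the hydrogen shared between the two end carbons while the double bonds reorganise around it. It reasoned that a partly broken bond from carbon to hydrogen at the saddle point should make the climb costly. The forecaster argued that the furyl and methyl groups on the tertiary carbon should stabilise whatever character develops there and should weaken the bond that has to break. It reasoned that the product should be the side of lower energy, because the new double bond would be conjugated with the rest of the diene and with the furan ring and would carry more substituents. The forecaster inferred that the barrier should come out below that of an unsubstituted diene. From the energy release it expected the breaking bond to be the shorter of the two at the saddle point and the forming bond the longer. The forecaster judged that the cyclic, delocalised arrangement should keep the two distances close, and it concluded that the transition state would be central.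

We turn to the computed geometry, beginning with the hydrogen and its old partner. The optimised path starts with H4-C4 at 1.10 Å at the reactant end of the path, and the saddle point has H4-C4 at 1.42 Å at the transition state. For this breaking bond, the forecast of 1.38 Å for H4-C4 is 0.04 Å shorter than the calculated value and counts as a hit. On the other side of the hydrogen we find H4-C8 at 1.44 Å. The forecast of 1.46 Å for H4-C8 is 0.02 Å longer than the calculated value and counts as a hit.

Next we ask how far the two bonds to H4 have come, and for that we need a convention: bond orders are Wiberg bond orders in the IAO basis and charges are IAO charges, at B3LYP-D3(BJ)/def2-SVP. The saddle point shows H4-C4 with a bond order of 0.45 at the transition state and H4-C8 with a bond order of 0.45. In terms of progress, H4-C4 has made 50% of its change in bond order, and H4-C8 has made 46% of its change in bond order. Along the carbon chain the calculation finds C4-C9 with a bond order of 1.25, C9-C2 with a bond order of 1.52 and C2-C1 with a bond order of 1.41. As to where the saddle point lies between the two sides, the blind forecast that the transition state would be central holds: the saddle point is central.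

What remains on the board is the height of the climb. One convention before we write it down: unless something else is named, an energy here is an electronic energy with zero-point energy at ωB97X-D/def2-SVP on geometries from B3LYP-D3(BJ)/def2-SVP in the gas phase, and a barrier is counted from the reactant at its lowest located minimum. For the two sides we obtain a reaction energy of -8.8 kcal/mol in electronic energy with zero-point energy between the separate, relaxed molecules of the two sides at ωB97X-D/def2-SVP//B3LYP-D3(BJ)/def2-SVP in the gas phase. The shift of H4 has a barrier of 31.7 kcal/mol in electronic energy with zero-point energy above the reactant at its lowest located minimum at ωB97X-D/def2-SVP//B3LYP-D3(BJ)/def2-SVP in the gas phase. Here the blind forecast of 30.0 kcal/mol for the barrier in electronic energy with zero-point energy above the reactant at its lowest located minimum at ωB97X-D/def2-SVP//B3LYP-D3(BJ)/def2-SVP in the gas phase lies 1.7 kcal/mol under the calculated value and counts as a hit.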